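Notes to self on `C[C:3](=[CH2:1])[O:9][CH2:7]/[CH:2]=[CH:6]/C(N)=O>>C[C:3]([CH2:1][C@@H:6](C(N)=O)[CH:2]=[CH2:7])=[O:9]`. Start with what the drawing shows. C3 carries a methyl group, a methylene end C1 by a double bond, and the ether oxygen O9. O9 is joined to the methylene C7, which leads on to C2 and then by a double bond to C6. C6 bears the primary amide group. In the product `[CH2:7]=[CH:2][C@@H:6]([CH2:1][C:3](C)=[O:9])C(N)=O` C3 belongs to a methyl ketone, C6 is a stereocentre with four single bonds, and C7 is a terminal alkene carbon.

Bond bookkeeping from the drawings: C1-C6 forms and O9-C7 breaks. C3-O9 rises to a double bond, and so does C7-C2. C1-C3 drops to a single bond, and so does C2-C6. The reacting atoms C1, C3, O9, C7, C2 and C6 make a ring of six atoms at the transition state, and the shape on this path is boat, with the amide carbonyl group s-cis to the reacting C2-C6 double bond.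

What one would expect before any number. The forecaster reasoned that the methyl group on C3 and the growing ketone should help the breaking of the ether bond. It thought the amide-bearing alkene end would take up C1 readily. The forecaster argued that the boat shape would cost extra over a chair, and that the s-cis amide would be uncomfortable at the saddle point. Counting from a relaxed, conjugated reactant, it expected a barrier noticeably above an ordinary chair value. For the reaction energy, the forecaster reasoned that trading the ether bond and an alkene for a carbon-carbon single bond and a carbonyl should release energy, and that the lost conjugation between amide and alkene would give part of it back.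

Convention for these notes: unless something else is named, an energy here is an electronic energy at ωB97M-V/def2-TZVP on geometries from B3LYP-D3(BJ)/def2-SVP in the gas phase, and a barrier is counted from the reactant at its lowest located minimum. For this saddle point the calculation gives a barrier of 35.7 kcal/mol in electronic energy above the reactant at its lowest located minimum at ωB97M-V/def2-TZVP//B3LYP-D3(BJ)/def2-SVP in the gas phase. The blind forecast of 32.0 kcal/mol for the barrier in electronic energy above the reactant at its lowest located minimum at ωB97M-V/def2-TZVP//B3LYP-D3(BJ)/def2-SVP in the gas phase lies 3.7 kcal/mol under the calculated value. The product side comes with a -21.1 kcal/mol reaction energy in electronic energy between the separate, relaxed molecules of the two sides at ωB97M-V/def2-TZVP//B3LYP-D3(BJ)/def2-SVP in the gas phase. On that quantity, the blind forecast of -15.0 kcal/mol for the reaction energy in electronic energy between the separate, relaxed molecules of the two sides at ωB97M-V/def2-TZVP//B3LYP-D3(BJ)/def2-SVP in the gas phase lies 6.1 kcal/mol over the calculated value.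

Now the same saddle point quoted at other levels: on the geometries optimised at B3LYP-D3(BJ)/def2-SVP, the saddle point's and those of the minima on both sides, the barrier in electronic energy above the reactant at its lowest located minimum in the gas phase comes to 28.5 kcal/mol at B3LYP-D3(BJ)/def2-SVP, 35.6 kcal/mol at M06-2X/6-311+G(d,p), 36.8 kcal/mol at M06-2X/def2-TZVP, 35.7 kcal/mol at ωB97X-D/def2-TZVP and 35.7 kcal/mol at ωB97M-V/def2-TZVP. Against the geometry's own level, in electronic energy in the gas phase, the change from B3LYP-D3(BJ)/def2-SVP to M06-2X/6-311+G(d,p)//B3LYP-D3(BJ)/def2-SVP raises the barrier, counted from the reactant at its lowest located minimum, by 7.1 kcal/mol. With the other basis set, in electronic energy in the gas phase, the change from B3LYP-D3(BJ)/def2-SVP to M06-2X/def2-TZVP//B3LYP-D3(BJ)/def2-SVP raises the barrier, counted from the reactant at its lowest located minimum, by 8.3 kcal/mol. Likewise, in electronic energy in the gas phase, the change from B3LYP-D3(BJ)/def2-SVP to ωB97X-D/def2-TZVP//B3LYP-D3(BJ)/def2-SVP raises the barrier, counted from the reactant at its lowest located minimum, by 7.2 kcal/mol.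

Solvent models come at the end. Going from the gas phase to a conductor-like polarizable continuum model of toluene at B3LYP-D3(BJ)/def2-SVP, in electronic energy, moves the barrier, counted from the reactant at its lowest located minimum, by 0.4 kcal/mol, which counts as about the same. Going from the gas phase to the SMD (solvation model based on density) continuum model of toluene at B3LYP-D3(BJ)/def2-SVP, in electronic energy, moves the barrier, counted from the reactant at its lowest located minimum, by 0.1 kcal/mol, which counts as about the same. For the acetonitrile pair, going from the gas phase to a conductor-like polarizable continuum model of acetonitrile at B3LYP-D3(BJ)/def2-SVP, in electronic energy, moves the barrier, counted from the reactant at its lowest located minimum, by 0.7 kcal/mol, which counts as about the same. Going from the gas phase to the SMD (solvation model based on density) continuum model of acetonitrile at B3LYP-D3(BJ)/def2-SVP, in electronic energy, moves the barrier, counted from the reactant at its lowest located minimum, by 0.1 kcal/mol, which counts as about the same.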